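We start at the whiteboard with the frontier orbitals of two molecules: partner A is `C=C[C:4]#[N+:5][O-:6]`, which bears C4, N5 and O6, and partner B is `[N:8]#[C:7]S(=O)(=O)c1ccc(Cl)cc1`, which bears C7 and N8. For partner A we write down the HOMO of partner A at -6.8 eV at B3LYP-D3(BJ)/def2-SVP and the LUMO of partner A at -1.6 eV at B3LYP-D3(BJ)/def2-SVP. For partner B we write down the HOMO of partner B at -7.9 eV at B3LYP-D3(BJ)/def2-SVP and the LUMO of partner B at -2.4 eV at B3LYP-D3(BJ)/def2-SVP. Which filled orbital and which empty orbital face each other across the narrower gap? The gap from the HOMO of partner A to the LUMO of partner B at B3LYP-D3(BJ)/def2-SVP, 4.3 eV, is smaller than the gap from the HOMO of partner B to the LUMO of partner A at B3LYP-D3(BJ)/def2-SVP, 6.4 eV.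

Now let us draw the whole step: `C=C[C:4]#[N+:5][O-:6].O=S(=O)(c1ccc(Cl)cc1)[C:7]#[N:8]>>C=C[c:4]1[n:5][o:6][c:7](S(=O)(=O)c2ccc(Cl)cc2)[n:8]1`. The step drawn here, read from left to right, is a 1,3-dipolar cycloaddition of a nitrile oxide to a nitrile.

Let us read the drawing slowly. In partner A, C4 is triple-bonded to N5, which carries the formal positive charge, and N5 is bonded to O6, which carries the formal negative charge. C4 also bears the vinyl group. In partner B, C7 is triple-bonded to N8, and C7 bears the sulfonyl group, whose sulfur holds the chlorinated benzene ring. Each of these two groups stands directly on a reacting atom. Two bonds form, C4-N8 and O6-C7, and the drawn product is a ring of five atoms: C4, N5, O6, C7 and N8.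

Does the path stop at an intermediate on the way to that ring? The path runs in one stage. The saddle point carries a single imaginary frequency of 394i cm-1. How long are the new contacts there? The optimised structure has 2.09 Å for C4-N8 and 2.15 Å for O6-C7 at the transition state. The path ends with a C4-N8 distance of 1.39 Å at the product end of the path and an O6-C7 distance of 1.34 Å.

Lengths alone give us no measure of progress, so we bring in a second quantity: by bond order is meant the Wiberg bond order in the IAO basis, by charge the IAO charge, at B3LYP-D3(BJ)/def2-SVP. The saddle point has a bond order of 0.29 for C4-N8 at the transition state and a bond order of 0.24 for O6-C7. Which of the two new bonds has come further? At the transition state, C4-N8 and O6-C7 are about equally far along. Three bonds of the partners also lie within the reacting atoms, so what do they look like at this point? The calculation has a bond order of 1.35 for N5-O6 at the transition state, a bond order of 2.09 for C4-N5 and a bond order of 2.60 for N8-C7. Where does the saddle point lie between the two ends? The two forming bonds have made 22% of their change in bond order on average, and the saddle point is early.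

What happens to the charge at the atoms that meet? On partner A we find C4 with a charge of 0.02 e at the reactant end of the path and C4 with a charge of 0.14 e at the transition state. On partner B we find N8 with a charge of -0.19 e at the reactant end of the path and N8 with a charge of -0.23 e at the transition state.

Now for the energies. What follows is free energy (harmonic, 1 atm) at ωB97M-V/def2-TZVP on geometries from B3LYP-D3(BJ)/def2-SVP in the gas phase wherever nothing else is named, with each barrier counted from the complex of the two partners. How high is the climb, and how does it look across functionals? The barrier in free energy (harmonic, 1 atm) above the complex of the two partners in the gas phase, always with the saddle point and the minima on both sides as optimised at B3LYP-D3(BJ)/def2-SVP, comes to 16.1 kcal/mol at B3LYP-D3(BJ)/def2-SVP, 14.3 kcal/mol at B3LYP-D3(BJ)/6-31G(d), 20.0 kcal/mol at M06-2X/6-311+G(d,p), 15.9 kcal/mol at PBE0-D3(BJ)/def2-TZVP and 18.2 kcal/mol at ωB97M-V/def2-TZVP. Does a continuum around the molecules shift it? Going from the gas phase to the SMD (solvation model based on density) continuum model of acetonitrile at B3LYP-D3(BJ)/def2-SVP, in electronic energy, moves the barrier, counted from the complex of the two partners, by 0.6 kcal/mol, which counts as about the same. And where does the step end? The ring lies at the end of a reaction energy of -49.4 kcal/mol in free energy (harmonic, 1 atm) between the minima at the two ends of the path at ωB97M-V/def2-TZVP//B3LYP-D3(BJ)/def2-SVP in the gas phase.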